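The bonds to break and rebuild in `c1ccc([C@@H:9]2[CH2:4][c:8]3cccc[c:2]32)cc1>>c1ccc(/[CH:9]=[c:2]2\cccc[c:8]2=[CH2:4])cc1` are C9-C4, C9-C2, C8-C4 and C8-C2. The step drawn here, read from left to right, is an electrocyclic ring opening of a cyclobutene. The reactant `c1ccc([C@@H:9]2[CH2:4][c:8]3cccc[c:2]32)cc1` is a benzene ring fused along C8-C2 to a four-membered ring. Walking round that small ring gives C9, C4, C8, C2 and then C9 again. C4 is a plain methylene carbon: two hydrogens, bonded to C9 and C8, nothing else on it. C9 is the substituted corner. It bears one hydrogen and a phenyl group, and with four different neighbours it is a stereocentre, drawn with one configuration. C2 and C8 are the fusion atoms, shared by both rings, and neither carries a hydrogen. The other four carbons of the benzene ring are unlabelled, each with one hydrogen and no substituent. The phenyl group hangs on C9 through an unlabelled carbon, and its own ring stays as drawn on both sides of the arrow.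

Now the changes. One sigma bond breaks: C9-C4, the ring bond between the two saturated carbons. C9-C2 rises to a double bond, C8-C4 rises to a double bond, and C8-C2 drops to a single bond. No pair of atoms that was unbonded in the reactant gets joined.

The product `[CH2:4]=[c:8]1cccc/[c:2]1=[CH:9]\c1ccccc1` has no four-membered ring. Its six-membered ring now carries two exocyclic double bonds on neighbouring ring atoms, one out to C9 and one out to C4. C4 ends as a terminal methylene. C9 bears one hydrogen and the phenyl group and is no longer a stereocentre, and the phenyl group is drawn on the same side of C9-C2 as the unlabelled ring carbon beside C2. The four unlabelled ring carbons carry two double bonds in the drawing.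

B3LYP-D3(BJ)/def2-SVP for energies, geometries and harmonic frequencies alike, an ideal gas at 298.15 K and 1 atm; in this class one molecule passes through the saddle point, and barriers count from the reactant at its lowest located minimum. Added here are the changes in zero-point energy and thermal enthalpy and the entropy term, which is minus the temperature times the change in entropy. In electronic energy 32.3 kcal/mol, in free energy 30.8 kcal/mol: this reaction's correction comes to -1.5 kcal/mol. 208 reactions of the class are counted: their median correction is -1.8 kcal/mol, and four of five run from -2.5 kcal/mol to -1.3 kcal/mol; here it lies inside that range. A margin of 0.7 kcal/mol around the electronic barrier less 1.8 kcal/mol took in at least four in five of these reactions: keep it for a further reaction. For this reaction the median correction gives 30.5 kcal/mol, the computed barrier 30.8 kcal/mol: a gap of 0.3 kcal/mol, inside the margin.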